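What has to change in `C[c:9]1[n:2][n:1][n:4](-c2cc(F)cc(F)c2)[n:5]1>>C[C:9]#[N+:5][N-:4]c1cc(F)cc(F)c1.[N:2]#[N:1]`, and where on its path does the saddle point of this step lie?

Let us begin with the bonds, reading the labels off the drawing. C9-N2 breaks and N4-N1 breaks. Those are the two bonds that are lost, and no new bond forms between atoms that start apart. Two other bonds stay in place and change in order: C9-N5 and N1-N2. N1-N2 is drawn as a triple bond in the product `N#N`, and C9-N5 is drawn as a triple bond in the product `CC#[N+][N-]c1cc(F)cc(F)c1`.

The step drawn here, read from left to right, is a loss of dinitrogen from a 2,5-disubstituted tetrazole to a nitrile imine.

Now walk round the reactant, `C[c:9]1[n:2][n:1][n:4](-c2cc(F)cc(F)c2)[n:5]1`, atom by atom. It is a five-membered ring of one carbon and four nitrogens. Going round from the carbon, the ring atoms are C9, N2, N1, N4 and N5, and N5 is bonded back to C9. Two of these atoms carry a substituent. C9 bears a methyl group. N4 bears a phenyl ring with two fluorine atoms, each meta to the ring carbon bonded to N4. N1, N2 and N5 are bare ring nitrogens. So C9 stands between N2 and N5, N4 stands between N1 and N5, and N5 lies between the two substituted atoms.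

Next, cut the two breaking bonds on the drawing. The cuts divide the ring into two fragments. One holds N1 and N2, the pair with no substituent, and it leaves as dinitrogen. The other holds C9, N5 and N4, a chain of three atoms with the methyl group at one end and the fluorinated phenyl ring at the other. In the drawn product this chain is the nitrile imine: N5 carries a formal positive charge, N4 carries a formal negative charge, and C9 is bonded to the methyl carbon and to N5. The reactant as drawn carries no formal charges. The methyl group stays on C9 and the phenyl ring stays on N4 from left to right, and every bond that changes lies between ring atoms. One molecule goes in and two come out.

A bond's progress is the share made of its change in Wiberg bond order from end to end of the path; the energies, electronic, in the gas phase, at B3LYP-D3(BJ)/def2-SVP, count from the minimum at the reactant end of the path. The step has a barrier of 37.6 kcal/mol and a reaction energy of +16.3 kcal/mol. The saddle point in numbers: C9-N2 1.77 Å (bond order 0.54) and N4-N1 2.19 Å (bond order 0.30). On the mean the two breaking bonds have come 67% of their way at the saddle point; the 74 steps of its class computed alike show a median of 68%, eight of ten between 67% and 71%: this step lies at the lower edge of that span. These steps split at their median reaction energy, +20.4 kcal/mol: the less uphill half has its saddle points at a median of 68%, the other half at 69%: in this class the two halves do not part clearly; this step is of the less uphill half. Three classes, computed alike and ordered by their median reaction energies, each with that median and, behind it, the median of how far the bonds have come at its saddle points: 78 steps of the kind a Diels-Alder reaction with an alkyne as the dienophile: -54.9 kcal/mol, 29%; 434 steps of the kind a 1,3-dipolar cycloaddition of an azide to an alkene: -21.0 kcal/mol, 35%; this step's own class, 74 steps: +20.4 kcal/mol, 68%.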